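`C[C:6](C)=[N:3][N:9](C)[C:8](=O)O`

C8-N3 forms and N9-C8 breaks in this reaction: `C[C:6](C)=[N:3][N:9](C)[C:8](=O)O>>C[C:6](C)=[N+:3]([C:8](=O)O)[N-:9]C`. The steps of one class all share one pattern of changing bonds between the same elements; in this step a carbon-nitrogen bond forms and a carbon-nitrogen bond breaks; the members are steps that start from one molecule, taken from two public data sets and computed anew. Membership goes by the changing bonds and by which of them share an atom, not by what else the molecule bears; the largest member has 9 non-hydrogen atoms.

The starting molecule is the hydrazone of acetone, with a methyl group and a carboxyl group on its outer nitrogen. C6 carries two methyl groups and is joined to N3 by a double bond. N3 has just two neighbours, C6 and N9, and N9 has three: N3, a methyl group and C8. C8 is the carbon of the carboxyl group, with one doubly bonded oxygen and one hydroxyl group, and its sole link to the rest of the reactant is N9-C8. The reactant is drawn neutral, with no formal charge on any atom.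

The change is a shift of the carboxyl group between two nitrogens that are directly bonded to each other. N9-C8 breaks, and C8-N3 forms in the same step. The reacting carbon C8 thus changes from one end of the nitrogen-nitrogen bond to the other. In the product, N3 bears the carboxyl group and a formal positive charge, and N9 bears its methyl group and a formal negative charge.

The two barriers are taken from the minimum at the reactant end of the path; one level serves throughout, B3LYP-D3(BJ)/def2-SVP, for geometries and harmonic frequencies too; free energies are for an ideal gas at 1 atm, 298.15 K; in this class one molecule passes through the saddle point. From electronic to Gibbs free energy a barrier adds three changes: zero-point energy, thermal enthalpy, and entropy times minus the temperature. -1.2 kcal/mol: that is the correction of this step, whose barrier is 54.8 kcal/mol in electronic energy and 53.6 kcal/mol in free energy. -1.8 kcal/mol is the median correction over 49 of the class's steps, and -3.2 kcal/mol to -1.0 kcal/mol holds four in five of them; the step told here lies inside that range. With only the electronic barrier of a further step in hand: take off 1.8 kcal/mol, keep 1.4 kcal/mol as margin; at least four of five counted steps lay inside. Here: 54.8 kcal/mol less 1.8 kcal/mol leaves 53.0 kcal/mol, against 53.6 kcal/mol computed: 0.6 kcal/mol apart, inside the margin.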